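`[CH2:7]=[N+:1]=[N-:9].CC/[CH:4]=[CH:8]/C`

Look at the ring of atoms in which the bonds change: C7, N1 and N9 from one molecule, C4 and C8 from the other. At the saddle point these reacting atoms form a ring of five atoms. Where do they come from? The three-atom partner is `[CH2:7]=[N+:1]=[N-:9]`, with a methylene end at C7, a positive formal charge on N1 and a negative one on N9. The two-atom partner is `CC/[CH:4]=[CH:8]/C`, whose double bond C8-C4 carries a methyl group on C8 and an ethyl group on C4.

What has to happen? Two bonds form: C7-C8 is a new bond from the methylene end to the carbon with the methyl group, and N9-C4 is a new bond from the terminal nitrogen to the carbon with the ethyl group. In the same step C7-N1 drops to a single bond and C8-C4 drops to a single bond. The product is `CC[C@@H:4]1[N:9]=[N:1][CH2:7][C@H:8]1C`.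

Now you need an energy, and with it a convention. For everything that comes next, the level is B3LYP-D3(BJ)/def2-SVP in the gas phase and the energies are given in electronic energy, unless something else is named; a barrier is counted from the separated molecules. The saddle point and the minima on both sides were optimised at that level alone; each other level is a single point on those structures.

Two questions are open. How high is the barrier of this step? And what does the choice among these levels do to that number for this one saddle point?

Take the shifts one by one, beginning with the change of basis set under the same name of method. Going from B3LYP-D3(BJ)/def2-SVP to B3LYP-D3(BJ)/def2-TZVP//B3LYP-D3(BJ)/def2-SVP, in electronic energy in the gas phase, raises the barrier, counted from the separated molecules, by 2.3 kcal/mol. What about the other method? Going from B3LYP-D3(BJ)/def2-SVP to M06-2X/6-31G(d)//B3LYP-D3(BJ)/def2-SVP, in electronic energy in the gas phase, raises the barrier, counted from the separated molecules, by 1.1 kcal/mol.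

With the shifts in hand, you can take in the barriers themselves, in the same order of levels: keeping the structures of the saddle point and of the minima on both sides as B3LYP-D3(BJ)/def2-SVP gave them, the barrier in electronic energy above the separated molecules in the gas phase is 14.9 kcal/mol at B3LYP-D3(BJ)/def2-SVP, 17.2 kcal/mol at B3LYP-D3(BJ)/def2-TZVP and 16.0 kcal/mol at M06-2X/6-31G(d).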